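Here is the step, `Br[c:7]1o[cH:3][cH:2][cH:6]1.N#C[C:5]#[CH:4]>>N#C[C:5]1=[CH:4][C@:7]2(Br)O[C@H:3]1[CH:2]=[CH:6]2`: which groups sit on or next to its reacting atoms? The step drawn here, read from left to right, is a Diels-Alder reaction with an alkyne as the dienophile.

Start with the left side. You have a furan, a five-membered ring with one oxygen. Bromine stands on C7, a ring carbon next to that oxygen, and C3, the carbon on the oxygen's other side, carries a hydrogen. What is the partner? It is a terminal alkyne: C4 carries a hydrogen, and C5 carries the cyano group.

And the right side? It is one bicyclic molecule: a six-membered carbon ring, bridged by the oxygen between C7 and C3. What is new there? C7-C4 forms, joining the bromine-bearing carbon to the hydrogen-bearing end of the alkyne. C3-C5 forms as well, joining the cyano-bearing carbon to C3, which keeps its hydrogen.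

What is gone? No bond breaks outright as drawn. C7-C6 drops to a single bond, and C2-C3 drops to a single bond. C6-C2 rises to a double bond, and the triple bond C4-C5 drops to a double bond.

Reaction energies are differences between the separate, relaxed molecules of the two sides; one set of geometries, optimised at B3LYP-D3(BJ)/def2-SVP, serves both levels; the energies are electronic, in the gas phase.

This step's reaction energy reads -8.5 kcal/mol at B3LYP/def2-SVP and -15.5 kcal/mol at B3LYP-D3(BJ)/def2-SVP: a shift of -7.0 kcal/mol.

In this class, with 121 steps counted, the median shift is -8.6 kcal/mol and eight of ten fall between -10.8 kcal/mol and -6.9 kcal/mol; this step is among those counted and lies inside that span.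

As to a further step of the class, the reaction energy at B3LYP-D3(BJ)/def2-SVP is estimated as the one at B3LYP/def2-SVP less 8.6 kcal/mol; the margin is 2.2 kcal/mol, as far as that span reaches from the median; the margin is on the shift between the two levels alone, not on how accurate either level is.

On this step: -8.5 kcal/mol less 8.6 kcal/mol gives -17.1 kcal/mol; at B3LYP-D3(BJ)/def2-SVP the calculation gives -15.5 kcal/mol; the difference, 1.6 kcal/mol, is inside the margin.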